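The forecaster thought of one closed loop as soon as it saw the structures. I start from the same drawing: `N/[C:3](=[N:1]/[H])[CH2:5][CH:2]=[CH2:6]`. N1 carries H1. N1 is doubly bonded to C3. C3 also bears an amino group and is joined to the methylene C5. C5 leads to C2, and C2 is doubly bonded to the terminal C6. The products are `[CH3:6][CH:2]=[CH2:5]` and `N[C:3]#[N:1]`. I read off what has to happen. C6-H1 forms. H1-N1 breaks. C5-C3 breaks. The reacting atoms N1, C3, C5, C2, C6 and H1 make a ring of six atoms at the transition state.

Now the forecast, step by step. The forecaster pictured H1 swinging across from N1 to C6 while the carbon chain lets go of C3 in the same motion. The forecaster reasoned that the amino group on C3 should help the departure of C5. It thought that cleaving a carbon-carbon single bond and the bond of H1 to nitrogen in one step should still cost a good deal of energy. The forecaster argued that the ring of reacting atoms would have to be kept in an uncomfortable arrangement. The forecaster judged that steps of this kind would call for high temperature. It reasoned that the nitrogen as the giver of hydrogen and the push of the amino group should bring the barrier below that of an all-hydrocarbon case.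

On the geometry, the forecaster expected H1 to sit roughly midway between its two partners. It thought that H1 would stay somewhat closer to N1 than to C6, since it reasoned that a bond from nitrogen to hydrogen should be the shorter of the two at rest. The forecaster assumed that C5-C3 would be only partly stretched. From the evenly shared hydrogen it concluded that the transition state should be central along the path.

That is the forecast. I move on to the calculation and take the geometry before anything else. I begin with the hydrogen, on the carbon side. The optimised saddle point has C6-H1 measuring 1.30 Å at the transition state, on its way to C6-H1 measuring 1.10 Å at the product end of the path. On this distance, the blind forecast of 1.45 Å for C6-H1 at the transition state was 0.15 Å too long, which counts as a hit.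

Next the nitrogen side. The starting structure has H1-N1 measuring 1.02 Å at the reactant end of the path, and the saddle point has H1-N1 measuring 1.39 Å at the transition state. The forecast of 1.28 Å for H1-N1 was 0.11 Å too short, which counts as a hit. Still, the guess that H1 would stay closer to N1 does not hold: at the saddle point it is closer to C6.

The carbon-carbon bond is left. In the calculation I find C5-C3 measuring 1.53 Å at the reactant end of the path and then C5-C3 measuring 2.09 Å at the transition state.

What moves at the saddle point? The structure carries a single imaginary frequency of 1163i cm-1. Within that motion, of the stretching of the three forming and breaking bonds in the imaginary mode, H1-N1 makes up 53%, and of the stretching of the three forming and breaking bonds in the imaginary mode, C6-H1 makes up 45%. For the heavy-atom bond, of the stretching of the three forming and breaking bonds in the imaginary mode, C5-C3 makes up 2%.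

Lengths are one measure. How far has each bond come electronically? A convention is needed here: bond orders are Wiberg bond orders in the IAO basis and charges are IAO charges. For the new bond, C6-H1 stands at 54% of its change in bond order at the transition state. For the bond to nitrogen, H1-N1 stands at 59% of its change in bond order. For the carbon chain, C5-C3 stands at 60% of its change in bond order. Over all three, on average the three forming and breaking bonds stand at 57% of their change in bond order. The calculation also assigns a synchronicity of 0.97 at the transition state, and the path runs in one stage. As to where the saddle point lies along the path, the blind forecast that the transition state would be central holds: the transition state is central.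

Only the energies remain. One more convention before them: barriers are counted from the minimum at the reactant end of the path; unless something else is named they are given in electronic energy, in the gas phase, at B3LYP-D3(BJ)/def2-SVP. From end to end, the computed path has a reaction energy in electronic energy between the minima at the two ends of the path at B3LYP-D3(BJ)/def2-SVP in the gas phase that comes to 15.2 kcal/mol. Then the climb, at the two other levels to start with. One single-point treatment yields a 53.1 kcal/mol barrier in electronic energy above the minimum at the reactant end of the path at ωB97M-V/def2-TZVP//B3LYP-D3(BJ)/def2-SVP in the gas phase. The other yields a 51.2 kcal/mol barrier in electronic energy above the minimum at the reactant end of the path at M06-2X/def2-TZVP//B3LYP-D3(BJ)/def2-SVP in the gas phase. At the level of the geometry itself I arrive at a 46.5 kcal/mol barrier in electronic energy above the minimum at the reactant end of the path at B3LYP-D3(BJ)/def2-SVP in the gas phase. For this height, the blind forecast of 40.0 kcal/mol for the barrier in electronic energy above the minimum at the reactant end of the path at B3LYP-D3(BJ)/def2-SVP in the gas phase was 6.5 kcal/mol too low.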